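`O=[CH:9][CH2:8][OH:1].[H]/[N:3]=[CH:5]\C=C`

Which groups sit at the reacting atoms? In glycolaldehyde the hydroxyl group, O1 with its hydrogen H1, stands on the methylene carbon C8, and the formyl carbon C9 is bonded to C8. In the imine partner, a chain of four heavy atoms, N3 carries one hydrogen and is double-bonded to C5, and C5 carries one hydrogen and a vinyl group. You can read all of that from the drawing: `O=[CH:9][CH2:8][OH:1].[H]/[N:3]=[CH:5]\C=C>>[O:1]=[CH2:8].C=C[CH:5]([NH2:3])[CH:9]=O`. A carbon-carbon bond forms, a hydrogen-nitrogen bond forms, a carbon-carbon bond breaks, a hydrogen-oxygen bond breaks, a carbon-oxygen single bond becomes a double bond and a carbon-nitrogen double bond becomes a single bond: this pattern the step shares with the other members of its class, steps that start from two molecules, all from a public data set, all recomputed at one level. In the steps of one class the same bonds change and the same ones share an atom; the members have at most 10 non-hydrogen atoms. Now put labels on those changes. Where does H1 go? The O1-H1 bond breaks and the H1-N3 bond forms. And the carbon chain of glycolaldehyde? The C8-C9 bond breaks and the C9-C5 bond forms, which hands the formyl group from C8 to C5. What is left at the two double bonds? C8-O1 rises to a double bond, and C5-N3 drops to a single bond. At the saddle point the reacting atoms form a ring of six atoms: O1, H1, N3, C5, C9 and C8. Two molecules stand on the right of the arrow. One is formaldehyde, made of C8 and O1. In the other, C5 now bears an amino group, the formyl group, the vinyl group and one hydrogen. In this class two molecules meet at the saddle point; level, geometries and harmonic frequencies: B3LYP-D3(BJ)/def2-SVP; ideal gases, 298.15 K, 1 atm each; barriers count from the separated molecules. To reach a free energy of activation the electronic barrier is corrected for zero-point energy, for thermal enthalpy and, through minus the temperature times its change, for entropy. This step's barrier is 37.9 kcal/mol in electronic energy and 49.4 kcal/mol in free energy: a correction of +11.5 kcal/mol. Two molecules become one unit at the saddle point, so free motion turns into vibration: the entropy term alone comes to +12.6 kcal/mol. 129 steps counted for the class: a median correction of +11.1 kcal/mol, four in five between +9.9 kcal/mol and +12.4 kcal/mol; this step's correction lies inside that range. On a further step of the class add 11.1 kcal/mol to the electronic barrier and keep a margin of 1.3 kcal/mol: that held in at least four of five counted steps. Here: 49.0 kcal/mol by the sum, 49.4 kcal/mol by the calculation: 0.4 kcal/mol apart, inside the margin. B3LYP-D3(BJ)/def2-SVP puts this step's electronic barrier too low: on the same geometries ωB97M-V/def2-TZVP gives 49.4 kcal/mol.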